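At the reactant end of the path, before any bond has started to change, there are two separate molecules, and the step that starts from them is `C[C:5]#[N+:3][CH2-:9].C[C:4]#[C:7]Br>>C[C:5]1=[N:3][CH2:9][C:4](C)=[C:7]1Br`.

The step drawn here, read from left to right, is a 1,3-dipolar cycloaddition of a nitrile ylide to an alkyne.

What is the first of the two molecules? It is the nitrile ylide `[CH2-:9][N+:3]#[C:5]C`, and its reacting atoms form a chain: C9, N3, C5. C9 is a methylene end with two hydrogens and a formal negative charge. N3, in the middle, bears the formal positive charge; it is bonded to C9 on one side and joined by a triple bond to C5 on the other. C5 carries a methyl group.

What is the second? It is the alkyne `C[C:4]#[C:7]Br`. Its triple bond C7-C4 joins two carbons that each carry one substituent: C4 bears a methyl group and C7 bears a bromine atom. Neither of these carbons has a hydrogen.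

Which atoms meet? The labels pair the two carbon ends of the ylide with the two carbons of the alkyne. C5 meets C7, the carbon with the bromine, and the new bond C5-C7 forms. C9 meets C4, the carbon with the methyl group, and the new bond C9-C4 forms. Two bonds form, then, and both join carbon to carbon. N3 takes on no new partner.

What breaks? No bond breaks in this step: every atom of the two molecules is found again in the product, and the bromine stays on C7. C7-C4 is drawn as a triple bond in the alkyne and as a double bond in the product. N3 is drawn with a double bond to C5 in the product, and the formal charges on C9 and N3 are gone.

What does the product look like? The product `C[C:5]1=[N:3][CH2:9][C:4](C)=[C:7]1Br` is a five-membered ring of four carbons and one nitrogen. Going round it, the atoms run C5, N3, C9, C4, C7 and back to C5. C5 still bears its methyl group, C9 is a methylene group between N3 and C4, C4 still bears its methyl group, and C7 still bears its bromine.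

How far a bond has come means the share that it has made of its change in Wiberg bond order between the path's two ends; energies are electronic, at B3LYP-D3(BJ)/def2-SVP, in the gas phase, counted from the complex of the two partners. 11.4 kcal/mol up to the saddle point, -94.0 kcal/mol from end to end of the path. At the saddle point C5-C7 measures 2.41 Å (bond order 0.19) and C9-C4 measures 2.72 Å (bond order 0.15).

At the saddle point the two forming bonds have come 16% of their way on the mean; its class, 46 steps computed alike, has a median of 16%, with eight of ten from 14% to 20%: this step lies inside that span. Halved at the median of their reaction energies, -91.5 kcal/mol, these steps show a median of 16% at the saddle points of the more downhill half and of 17% in the other half: within a point of each other: in this class the two halves do not part; this step is of the more downhill half. Three classes computed alike, in the order of their median reaction energies, each with that median and with the median of how far the bonds have come at its saddle points: this step's class, 46 steps: -91.5 kcal/mol, 16%; a transfer of two hydrogens from an amine borane to an imine, 36 steps: -19.1 kcal/mol, 38%; a [2+2] cycloreversion of a beta-lactone to a ketene and a carbonyl compound, 143 steps: +25.4 kcal/mol, 62%. Within 4 points of the median of this step's class: there lie eight of ten or more of its steps, and so much a next step of the class has to allow for.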